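What is the barrier for the extrusion of carbon monoxide from `C[Si](C)(C)[C:4]1=[CH:6][CH2:7][C:2](=[O:3])[CH2:5]1`, and how does its number depend on where it is counted from, on the level of theory and on the medium?

The drawn molecule is a five-membered ring. The carbonyl carbon C2 carries O3 and is bonded to two methylene carbons, C5 and C7. C5 is attached to C4, which bears the trimethylsilyl group, and C7 is attached to C6, the other carbon of the ring double bond. C7-C2 and C5-C2 break, and C2 leaves with O3. C2-O3 rises to the triple bond of carbon monoxide. C7-C6 and C4-C5 rise to double bonds, while C6-C4 drops to a single bond. The products are the diene `C=CC(=C)[Si](C)(C)C` and `[C-]#[O+]`.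

The forecaster reasoned that two carbon-carbon sigma bonds would have to be largely broken before the new pi bonds and the carbon-oxygen triple bond were in place. It expected the growing conjugation of the diene to help only in part. The forecaster thought that the silyl group on C4 would lower the barrier slightly against the parent lacking that group. The forecaster judged that the gain of the triple bond and the conjugation would roughly offset the loss of two sigma bonds and the carbonyl pi bond (a mistake, as that pi bond is kept and the one lost is that of C6-C4), and that the fragmentation should lie somewhat uphill.

For everything that now comes, energies are given in electronic energy at ωB97M-V/def2-TZVP//B3LYP-D3(BJ)/def2-SVP in the gas phase, unless something else is named, and a barrier is counted from the reactant at its lowest located minimum. The calculation arrives at a barrier of 56.0 kcal/mol in electronic energy above the reactant at its lowest located minimum at ωB97M-V/def2-TZVP//B3LYP-D3(BJ)/def2-SVP in the gas phase. The blind forecast of 50.0 kcal/mol for the barrier in electronic energy above the reactant at its lowest located minimum at ωB97M-V/def2-TZVP//B3LYP-D3(BJ)/def2-SVP in the gas phase came out 6.0 kcal/mol too low. Between the two sides of the reaction stands a reaction energy in electronic energy between the separate, relaxed molecules of the two sides at ωB97M-V/def2-TZVP//B3LYP-D3(BJ)/def2-SVP in the gas phase that comes to 26.7 kcal/mol. As for the balance of the fragmentation, the blind forecast of 10.0 kcal/mol for the reaction energy in electronic energy between the separate, relaxed molecules of the two sides at ωB97M-V/def2-TZVP//B3LYP-D3(BJ)/def2-SVP in the gas phase came out 16.7 kcal/mol too low.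

The next question is the starting point of the count. The step begins from a single molecule, so no complex of two partners enters here. Read along the path itself, the saddle point stands at a barrier of 56.0 kcal/mol in electronic energy above the minimum at the reactant end of the path at ωB97M-V/def2-TZVP//B3LYP-D3(BJ)/def2-SVP in the gas phase.

Turning to the level of theory, keeping the structures of the saddle point and of the minima on both sides as B3LYP-D3(BJ)/def2-SVP gave them, the barrier in electronic energy above the reactant at its lowest located minimum in the gas phase is 53.4 kcal/mol at B3LYP-D3(BJ)/def2-SVP, 53.6 kcal/mol at M06-2X/6-311+G(d,p), 57.3 kcal/mol at PBE0-D3(BJ)/def2-TZVP, 62.0 kcal/mol at ωB97X-D/def2-SVP and 56.0 kcal/mol at ωB97M-V/def2-TZVP. Level by level, set against B3LYP-D3(BJ)/def2-SVP, M06-2X/6-311+G(d,p)//B3LYP-D3(BJ)/def2-SVP moves the barrier, counted from the reactant at its lowest located minimum, by 0.2 kcal/mol, which counts as about the same, both in electronic energy in the gas phase. In the same comparison, set against B3LYP-D3(BJ)/def2-SVP, PBE0-D3(BJ)/def2-TZVP//B3LYP-D3(BJ)/def2-SVP raises the barrier, counted from the reactant at its lowest located minimum, by 3.9 kcal/mol, both in electronic energy in the gas phase. Likewise, set against B3LYP-D3(BJ)/def2-SVP, ωB97X-D/def2-SVP//B3LYP-D3(BJ)/def2-SVP raises the barrier, counted from the reactant at its lowest located minimum, by 8.6 kcal/mol, both in electronic energy in the gas phase.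

Last come the continuum media, two solvents with two models each. For the first solvent, going from the gas phase to a conductor-like polarizable continuum model of toluene at B3LYP-D3(BJ)/def2-SVP, in electronic energy, raises the barrier, counted from the reactant at its lowest located minimum, by 1.2 kcal/mol. With its second model, going from the gas phase to the SMD (solvation model based on density) continuum model of toluene at B3LYP-D3(BJ)/def2-SVP, in electronic energy, raises the barrier, counted from the reactant at its lowest located minimum, by 3.3 kcal/mol. For the other solvent, going from the gas phase to a conductor-like polarizable continuum model of acetonitrile at B3LYP-D3(BJ)/def2-SVP, in electronic energy, raises the barrier, counted from the reactant at its lowest located minimum, by 2.2 kcal/mol. With its second model, going from the gas phase to the SMD (solvation model based on density) continuum model of acetonitrile at B3LYP-D3(BJ)/def2-SVP, in electronic energy, raises the barrier, counted from the reactant at its lowest located minimum, by 4.0 kcal/mol.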